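`C[N:1]1[C:9](=[O:5])[C:8](=O)[C:7](Cl)=[C:2]1c1c(F)c(F)c(F)c(F)c1F>>C/[N:1]=[C:2](\c1c(F)c(F)c(F)c(F)c1F)[C:7](Cl)=[C:8]=O.[C-:9]#[O+:5]`

`C[N:1]1[C:9](=[O:5])[C:8](=O)[C:7](Cl)=[C:2]1c1ccc(F)cc1>>C/[N:1]=[C:2](\c1ccc(F)cc1)[C:7](Cl)=[C:8]=O.[C-:9]#[O+:5]`

Read from left to right, both reactions drawn here are of one class: each is a loss of carbon monoxide from a pyrrole-2,3-dione to an imidoylketene.

The single change between the two structures is the aryl group on C2. The pentafluorophenyl member carries a benzene ring with fluorine on all five free carbons. The 4-fluorophenyl member carries a benzene ring with one fluorine, opposite the point of attachment, and hydrogen on the other four free carbons.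

The rest of each starting material is one five-membered ring. Its atoms run N1, C9, C8, C7, C2 and back to N1. N1 bears a methyl group. C9 and C8 are neighbouring carbonyl carbons, with O5 on C9. C7 bears chlorine and is double-bonded to C2.

In each member two ring bonds break: N1-C9 and C9-C8. C9 leaves with O5 as carbon monoxide, and the ring opens. N1-C2 rises to a double bond, C8-C7 rises to a double bond, and C7-C2 drops to a single bond. C9-O5 passes from the double bond of a carbonyl to the triple bond drawn in carbon monoxide.

The changed aryl group sits directly on C2. No bond to C2 breaks or forms, and C2 is bonded to N1, one end of the breaking N1-C9 bond. The fluorines are on the aryl ring, outside the reacting ring.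

The open-chain product keeps the methyl group on N1, now an imine nitrogen, and the aryl group on C2. C7 keeps its chlorine, and C8 with its oxygen forms the ketene end. Carbon monoxide is the second product.

The kind of energy and the medium stay the same throughout: electronic energy, in the gas phase; which barrier is the lower is said only for gaps over 1.0 kcal/mol; the geometries come from B3LYP-D3(BJ)/def2-SVP for both levels; a barrier means, for both members, the height above the reactant at its lowest located minimum.

At B3LYP-D3(BJ)/def2-SVP the calculation gives 48.2 kcal/mol for the pentafluorophenyl member and 50.7 kcal/mol for the 4-fluorophenyl member: the pentafluorophenyl member has the lower one, by 2.5 kcal/mol.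

For the pentafluorophenyl member the barrier at ωB97M-V/def2-TZVP is 45.6 kcal/mol, for the 4-fluorophenyl member it is 47.5 kcal/mol; between the two lies a gap of 1.9 kcal/mol, the pentafluorophenyl member being the lower.

Between B3LYP-D3(BJ)/def2-SVP and ωB97M-V/def2-TZVP the two barriers move by -2.6 kcal/mol (the pentafluorophenyl member) and -3.2 kcal/mol (the 4-fluorophenyl member); taken as the 4-fluorophenyl member's barrier less the pentafluorophenyl member's, the gap is +2.5 kcal/mol at B3LYP-D3(BJ)/def2-SVP and +1.9 kcal/mol at ωB97M-V/def2-TZVP, a move of 0.6 kcal/mol.

With 202 pairs of 139 reactions of this class counted, the sizes of the moves have these medians: 2.7 kcal/mol for a barrier, 0.5 kcal/mol for a gap; for eight of ten gaps the move is 1.0 kcal/mol or less; where the gap is called at B3LYP-D3(BJ)/def2-SVP, in 139 pairs, the order holds at ωB97M-V/def2-TZVP in 118, turns in none and is too close to call in 21; this pair is among those counted.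

With a further pair of the class in view, the gap at ωB97M-V/def2-TZVP is usually found within 1.0 kcal/mol of the gap at B3LYP-D3(BJ)/def2-SVP; the barriers themselves move at least twice as far: 2.7 kcal/mol in the median against 0.5 kcal/mol; how true either level is lies outside these numbers.

This pair's gap moves by 0.6 kcal/mol, within the 1.0 kcal/mol that eight of ten keep; the pentafluorophenyl member has the lower barrier at B3LYP-D3(BJ)/def2-SVP and at ωB97M-V/def2-TZVP alike: the order holds.

How often such an estimate holds was counted on some computed cases of the class; for further cases it may hold less often.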